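`[H]/N=[C:7](CC(C)C)\[C:3](C)=[N:9]\[H]`

C7-N9 forms, C7-C3 breaks. That is the whole job as drawn. I start from `[H]/N=[C:7](CC(C)C)\[C:3](C)=[N:9]\[H]`. C7 bears an imine nitrogen and the isobutyl chain. C3 bears a methyl group and is double-bonded to N9, which holds a hydrogen. C7 and C3 are joined directly.

Now I move C7. It lets go of C3 and attaches to N9. The product is `[H]/N=[C:7](CC(C)C)\[NH+:9]=[C-:3]\C`. N9 now has C7, its hydrogen and the double bond to C3, so it is drawn with a positive formal charge. C3 keeps only its methyl group and N9, so it is drawn with a negative formal charge. The imine on C7 and the isobutyl chain are untouched.

What does the saddle point look like? C7 is passed from C3 to its neighbour N9, and at the saddle point the reacting atoms C7, C3 and N9 form a ring of three atoms.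

The saddle point and the minima on both sides were optimised at B3LYP-D3(BJ)/def2-SVP. The other levels are single points on those geometries. How high is the barrier at each level? What is the reaction energy at each? How far does the barrier differ from the value at the geometry's own level?

I fix the convention before any number: energies are given in electronic energy at B3LYP-D3(BJ)/def2-SVP in the gas phase, unless something else is named, and a barrier is counted from the minimum at the reactant end of the path.

Barriers come next, one level after another: the barrier in electronic energy above the minimum at the reactant end of the path in the gas phase, always with the saddle point and the minima on both sides as optimised at B3LYP-D3(BJ)/def2-SVP, comes to 67.5 kcal/mol at B3LYP-D3(BJ)/def2-SVP, 67.1 kcal/mol at M06-2X/def2-TZVP and 67.9 kcal/mol at ωB97M-V/def2-TZVP.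

Now the reaction energies. At the geometry's own level I find a 32.7 kcal/mol reaction energy in electronic energy between the minima at the two ends of the path at B3LYP-D3(BJ)/def2-SVP in the gas phase. The next level yields a 33.1 kcal/mol reaction energy in electronic energy between the minima at the two ends of the path at M06-2X/def2-TZVP//B3LYP-D3(BJ)/def2-SVP in the gas phase. The third one has a 32.7 kcal/mol reaction energy in electronic energy between the minima at the two ends of the path at ωB97M-V/def2-TZVP//B3LYP-D3(BJ)/def2-SVP in the gas phase.

The shifts remain, in the same order of levels. In electronic energy in the gas phase, the change from B3LYP-D3(BJ)/def2-SVP to M06-2X/def2-TZVP//B3LYP-D3(BJ)/def2-SVP moves the barrier, counted from the minimum at the reactant end of the path, by 0.4 kcal/mol, which counts as about the same. In electronic energy in the gas phase, the change from B3LYP-D3(BJ)/def2-SVP to ωB97M-V/def2-TZVP//B3LYP-D3(BJ)/def2-SVP moves the barrier, counted from the minimum at the reactant end of the path, by 0.5 kcal/mol, which counts as about the same.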